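`CC(=O)O[C:4](=[CH:5]/[CH:9]=[CH2:10])/[CH:2]=[CH:7]\[CH3:11]`

Notes for later. C4 carries the acetoxy group through its oxygen, and C4 is the middle carbon of an open chain of seven carbons: C11, C7, C2, C4, C5, C9, C10. One end of the chain, C11, is a methyl carbon that holds H11. The other end, C10, is a methylene end.

The step as drawn: `CC(=O)O[C:4](=[CH:5]/[CH:9]=[CH2:10])/[CH:2]=[CH:7]\[CH3:11]>>CC(=O)O[C:4](/[CH:5]=[CH:9]\[CH3:10])=[CH:2]/[CH:7]=[CH2:11]`. As drawn, from left to right, this step is a [1,7]-sigmatropic hydrogen shift. H11-C11 breaks and H11-C10 forms. C11-C7, C2-C4 and C5-C9 each rise to a double bond, and C7-C2, C4-C5 and C9-C10 each drop to a single bond. With the labels stripped, both sides are the same structure, `C=C/C=C(\C=C/C)OC(C)=O`.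

What is open: how high is the saddle point, which of its several numbers counts as "the barrier", and from which minimum is it counted?

Convention for these notes: barriers are counted from the reactant at its lowest located minimum; unless something else is named they are given in electronic energy, in the gas phase, at ωB97M-V/def2-TZVP//B3LYP-D3(BJ)/def2-SVP. The bare starting number is a barrier in electronic energy above the reactant at its lowest located minimum at ωB97M-V/def2-TZVP//B3LYP-D3(BJ)/def2-SVP in the gas phase that comes to 26.9 kcal/mol.

Next, the kinds of energy, one at a time. With the zero-point term in, the calculation has a barrier in electronic energy with zero-point energy above the reactant at its lowest located minimum at ωB97M-V/def2-TZVP//B3LYP-D3(BJ)/def2-SVP in the gas phase that comes to 24.3 kcal/mol. Going from electronic energy to electronic energy with zero-point energy at B3LYP-D3(BJ)/def2-SVP in the gas phase lowers the barrier, counted from the reactant at its lowest located minimum, by 2.6 kcal/mol. For enthalpy, the saddle point stands at a barrier in enthalpy above the reactant at its lowest located minimum at ωB97M-V/def2-TZVP//B3LYP-D3(BJ)/def2-SVP in the gas phase that comes to 23.4 kcal/mol. Going from electronic energy to enthalpy at B3LYP-D3(BJ)/def2-SVP in the gas phase lowers the barrier, counted from the reactant at its lowest located minimum, by 3.5 kcal/mol.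

The free energy of activation is the free-energy difference between the saddle point and the starting minimum, the quantity that enters a rate constant in transition state theory. The harmonic treatment comes first, with a barrier in free energy (harmonic, 1 atm) above the reactant at its lowest located minimum at ωB97M-V/def2-TZVP//B3LYP-D3(BJ)/def2-SVP in the gas phase that comes to 25.5 kcal/mol. Going from electronic energy to free energy (harmonic, 1 atm) at B3LYP-D3(BJ)/def2-SVP in the gas phase lowers the barrier, counted from the reactant at its lowest located minimum, by 1.4 kcal/mol. Treating the low modes after Grimme, I get a barrier in free energy (low modes after Grimme, 1 atm) above the reactant at its lowest located minimum at ωB97M-V/def2-TZVP//B3LYP-D3(BJ)/def2-SVP in the gas phase that comes to 25.5 kcal/mol. Then the standard state: the harmonic treatment has a barrier in free energy (harmonic, 1 M) above the reactant at its lowest located minimum at ωB97M-V/def2-TZVP//B3LYP-D3(BJ)/def2-SVP in the gas phase that comes to 25.5 kcal/mol. The Grimme treatment has a barrier in free energy (low modes after Grimme, 1 M) above the reactant at its lowest located minimum at ωB97M-V/def2-TZVP//B3LYP-D3(BJ)/def2-SVP in the gas phase that comes to 25.5 kcal/mol.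

Now the zero. Every number so far shares one zero, the one named in the convention. The path itself starts from a minimum of its own, and from there the calculation has a barrier in electronic energy above the minimum at the reactant end of the path at ωB97M-V/def2-TZVP//B3LYP-D3(BJ)/def2-SVP in the gas phase that comes to 24.2 kcal/mol.

Where does the step lead? The step closes with a reaction energy of 0.8 kcal/mol in electronic energy between the minima at the two ends of the path at ωB97M-V/def2-TZVP//B3LYP-D3(BJ)/def2-SVP in the gas phase. A second level shows a reaction energy of 0.8 kcal/mol in electronic energy between the minima at the two ends of the path at B3LYP-D3(BJ)/def2-SVP in the gas phase.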